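On seeing `C[C@@H:4]1[CH:3]=[C:2](Cl)[CH2:8][C:1]1=[O:9]>>C/[CH:4]=[CH:3]/[C:2](Cl)=[CH2:8].[C-:1]#[O+:9]` the forecaster thought of a ring that would give up its carbonyl carbon as carbon monoxide and leave a conjugated diene behind. As drawn, from left to right, this step is a cheletropic loss of carbon monoxide from a cyclic ketone to a diene. The ring as drawn has five atoms. It runs from C1 through C4, C3 and C2 to C8 and back to C1. C1 carries O9 as its carbonyl oxygen, C4 carries the methyl group, C2 carries the chlorine, and C8 is a methylene between C2 and C1. The one double bond of the ring joins C3 to C2. Two bonds must break, C4-C1 and C8-C1, and both belong to the same carbon. C4-C3 rises to a double bond, C2-C8 rises to a double bond, C1-O9 rises to a triple bond, and C3-C2 drops to a single bond. The open chain keeps its methyl group on C4 and its chlorine on C2, and C1 leaves with O9 as a separate molecule.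

In the forecaster's view the cleavage of two carbon-carbon single bonds would be repaid only in part at the transition state. It reasoned that the incipient conjugation of the diene and the strong triple bond of carbon monoxide would not yet deliver their full return there. From this trade the forecaster inferred its estimate of the barrier. It pictured C4 and C8 rehybridising toward planar carbons with both ring bonds lengthening. The forecaster reasoned that the two bonds need not stretch equally. The forecaster argued that C4-C1 should be the weaker bond, because a secondary C4 should stabilise developing radical or allylic character better. It concluded that C4-C1 should be the longer of the two at the transition state. The forecaster thought that the lone pairs of the chlorine could lend some help to the new pi bond between C2 and C8, but that C8-C1 should still be the shorter bond. From these mixed lengths the forecaster inferred a central transition state.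

Height comes next. Barriers are counted from the minimum at the reactant end of the path; unless something else is named they are given in electronic energy, in the gas phase, at ωB97M-V/def2-TZVP//B3LYP-D3(BJ)/def2-SVP. For this step the calculation gives a barrier in electronic energy above the minimum at the reactant end of the path at ωB97M-V/def2-TZVP//B3LYP-D3(BJ)/def2-SVP in the gas phase that comes to 54.3 kcal/mol. The blind forecast of 45.0 kcal/mol for the barrier in electronic energy above the minimum at the reactant end of the path at ωB97M-V/def2-TZVP//B3LYP-D3(BJ)/def2-SVP in the gas phase was 9.3 kcal/mol too low. The calculation also assigns the step a reaction energy in electronic energy between the minima at the two ends of the path at ωB97M-V/def2-TZVP//B3LYP-D3(BJ)/def2-SVP in the gas phase that comes to 23.0 kcal/mol.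

Then the lengths. The bond to the methyl-bearing carbon appears as C4-C1 measuring 1.54 Å at the reactant end of the path and then as C4-C1 measuring 2.13 Å at the transition state. The forecast of 2.25 Å for C4-C1 was 0.12 Å too long, which counts as a hit. Across the ring, the methylene side has C8-C1 measuring 1.54 Å at the reactant end of the path and then C8-C1 measuring 2.10 Å at the transition state. The forecast of 2.00 Å for C8-C1 was 0.10 Å too short, which counts as a hit.

A second kind of evidence lies in the electron distribution. Charges are IAO charges and bond orders are Wiberg bond orders in the IAO basis, at B3LYP-D3(BJ)/def2-SVP. In the two ring bonds that are being cleaved the calculation finds C4-C1 with a bond order of 0.40 at the transition state and C8-C1 with a bond order of 0.42. The bonds of the new diene stand at C4-C3 with a bond order of 1.39, C2-C8 with a bond order of 1.38 and C3-C2 with a bond order of 1.41. The departing carbonyl has C1-O9 with a bond order of 2.25. On the departing carbon the optimised structures pair a charge of 0.39 e on C1 at the reactant end of the path with a charge of 0.20 e on C1 at the transition state. The methyl-bearing carbon has a charge of -0.15 e on C4 at the reactant end of the path and then a charge of -0.09 e on C4 at the transition state. The methylene carbon has a charge of -0.31 e on C8 at the reactant end of the path and then a charge of -0.29 e on C8 at the transition state.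

C4-C1 has covered 58% of the way to its product bond order, and C8-C1 has covered 56% of the way to its product bond order. The two breaking bonds have made 57% of their change in bond order on average. At the transition state, C4-C1 and C8-C1 are about equally far along. The blind forecast that the transition state would be central holds: this is a central transition state.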